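The case is this compound: `CC[CH2:10][n:9]1/c(=N/C(=O)c2ccccc2)s[cH:5][c:1]1-[c:2]1[c:3]([CH3:8])cc(C)c[cH:7]1`. At the far end of the drawing lies an unsubstituted benzene ring, bonded to a carbonyl carbon. That carbon holds an oxygen and an imine nitrogen, and the nitrogen is doubly bonded to the thiazoline ring, at the carbon between the sulfur and N9. The origin of geometries and energies is OrbMol v2, which is a neural network potential. Walking on around this ring, the sulfur leads to C5, which is doubly bonded to C1, and C1 is bonded to N9, the atom that carries the propyl chain. From C1 the bond C1-C2 leads out to the second benzene ring, which holds a further methyl group opposite C2. That bond is the moving part. The step is a turn around the bond that joins two aromatic rings, through the flat form. Next to the axis, C5 bears a hydrogen, N9 bears a methylene carbon, C7 bears a hydrogen and C3 bears a methyl group. Going through the plane brings N9 past C7 and C5 past C3. Only this passage was computed, not the one that brings N9 past C3.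

The drawing leaves several questions open. How far do the rings stand from a common plane at each point? Does the bond C1-C2 stretch on the way through, and does the angle at C1 open? Which pair of hydrogens comes nearest during the crossing? What does the crossing cost, and do the start and the end lie level? The potential imitates ωB97M-V with def2-TZVPD.

The geometry comes first. At the start the twist of one ring against the other is about 75°, at the transition state 6°, at the end about 80°. At the transition state the torsion N9-C1-C2-C3 comes to 172°. At the transition state C1-C2 reads 1.50 Å; it is 1.48 Å at the start and 1.48 Å at the end. The angle N9-C1-C2 is 120° at the start, 125° at the saddle and 121° at the end.

The contacts follow, with the propyl chain on one edge of the axis and the methyl group on the other. Where N9 passes C7, the nearest approach is H10···H7 at 1.75 Å. At the transition state, where C5 meets C3, H5···H8 is down to 1.93 Å.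

The energies end the walk. The scale is gas-phase electronic energy, from the first minimum, if nothing else is said. The crossing carries a 14.8 kcal/mol barrier in electronic energy. One starting conformer underlies the barrier. The same step carries a barrier of 17.4 kcal/mol in free energy at 298 K, low modes after Grimme. The end lies at 0.7 kcal/mol in electronic energy against the start, which counts as level. In free energy at 298 K, the end minus the start is 0.7 kcal/mol.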